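`C[C@@H:4]1[CH:2]=[C:3](C(=O)C(F)(F)F)[CH2:8][N:9]=[N:5]1>>C/[CH:4]=[CH:2]\[C:3](C(=O)C(F)(F)F)=[CH2:8].[N:9]#[N:5]`

`C[C@@H:4]1[CH:2]=[C:3](c2ccccc2Cl)[CH2:8][N:9]=[N:5]1>>C/[CH:4]=[CH:2]\[C:3](c1ccccc1Cl)=[CH2:8].[N:9]#[N:5]`

Each of the two reactions drawn here, read from left to right, is a retro-Diels-Alder loss of dinitrogen from a 3,6-dihydropyridazine to a diene.

Both the trifluoroacetyl member and the 2-chlorophenyl member start from the same six-membered ring, which holds two adjacent nitrogen atoms joined by a double bond and, across the ring, one carbon-carbon double bond. The ring runs through C4, C2, C3, C8, N9 and N5. C4 is a stereocentre that carries the methyl group, and C8 is a methylene carbon. C2-C3 is the carbon-carbon double bond, and N9-N5 is the nitrogen-nitrogen double bond. In both reactions, two bonds break, C4-N5 and C8-N9, and the ring opens. C4-C2 rises to a double bond, C3-C8 rises to a double bond, C2-C3 drops to a single bond, and N9-N5 becomes a triple bond. The one group that is changed sits on C3. In the trifluoroacetyl member, C3 is bonded to the carbonyl carbon of that group; in the 2-chlorophenyl member, it is bonded to a benzene-ring carbon whose ring neighbour bears chlorine. C3 is an end of neither breaking bond, and it stands next to C8, which loses its bond to N9. The products of each reaction are dinitrogen and an open-chain diene, with the group on C3, a methylene end at C8 and the methyl group on C4.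

A gap is called only where it is larger than 1.0 kcal/mol; the numbers compared are barriers at B3LYP-D3(BJ)/def2-SVP in the gas phase; one set of geometries, from B3LYP-D3(BJ)/def2-SVP, serves both kinds of energy, and the harmonic frequencies come from there too; both members' barriers are counted from the reactant at its lowest located minimum; the free energies are for 298.15 K, each molecule taken as an ideal gas at 1 atm.

The trifluoroacetyl member's barrier stands at 12.0 kcal/mol and the 2-chlorophenyl member's at 15.2 kcal/mol in electronic energy: the trifluoroacetyl member has the lower barrier, by 3.2 kcal/mol.

The barriers in free energy are 10.3 kcal/mol for the trifluoroacetyl member and 13.1 kcal/mol for the 2-chlorophenyl member: the two lie 2.8 kcal/mol apart, and the trifluoroacetyl member has the lower barrier.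

The change from electronic energy to free energy moves the trifluoroacetyl member's barrier by -1.7 kcal/mol and the 2-chlorophenyl member's by -2.1 kcal/mol: the gap (the 2-chlorophenyl member's barrier less the trifluoroacetyl member's) goes from +3.2 kcal/mol to +2.8 kcal/mol and so moves by 0.4 kcal/mol.

Among 315 counted pairs that 253 reactions of the class form, the sizes of the moves have these medians: 1.8 kcal/mol for a barrier, 0.4 kcal/mol for a gap; for eight of ten gaps the move is 0.7 kcal/mol or less; where the gap is called in electronic energy, in 144 pairs, the order holds in free energy in 120, turns in none and is too close to call in 24; this pair is one of those counted.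

When a further pair of the class is taken up, the gap in electronic energy stands for the gap in free energy, give or take 0.7 kcal/mol in eight cases of ten; a barrier by itself moves by 1.8 kcal/mol in the median, at least twice as far as a gap (0.4 kcal/mol); how true the harmonic treatment is lies outside these numbers.

This pair's own move of the gap, 0.4 kcal/mol, lies within the 0.7 kcal/mol that covers eight cases of ten; and the order stands: the lower barrier is the trifluoroacetyl member's in electronic energy and in free energy.

How often such an estimate holds was counted on some computed cases of the class; for further cases it may hold less often.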